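Student: Which bonds change when a ring with two adjacent nitrogens meets an alkene carrying an amide group?

Tutor: Take the drawing as it stands: `[cH:9]1[cH:10][cH:6][n:7][n:1][cH:2]1.CNC(=O)[CH:8]=[CH2:11]>>CNC(=O)[C@@H:8]1[C@@H:2]2[CH:9]=[CH:10][C@@H:6]([N:7]=[N:1]2)[CH2:11]1`. As drawn, from left to right, this step is a Diels-Alder reaction of an azine with an alkene. On the alkene, C8 carries one hydrogen and the carbonyl carbon of an amide group, whose nitrogen bears a methyl group and a hydrogen, while C11 is a methylene end. The azine is a six-membered ring of four carbons and the neighbouring nitrogens N1 and N7, with one hydrogen on each carbon. Its reacting carbons are C2, bonded to N1, and C6, bonded to N7. The product side holds one molecule, a bicycle with C2 and C6 as its bridgehead carbons. Three bridges join them: N1 and N7, C9 and C10, C8 and C11. The new bonds are C6-C11 and C2-C8, and no link between two atoms is gone. C11-C8, C6-N7, N1-C2, C10-C6 and C9-C2 each drop to a single bond. N7-N1 rises to a double bond, and C9-C10 rises to a double bond. The product is drawn with a defined configuration at C2, C6 and C8.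

One set of geometries, optimised at B3LYP-D3(BJ)/def2-SVP, serves both levels; all energies are electronic energies in the gas phase; a reaction energy is the difference between the separate, relaxed molecules of the two sides. For this step the calculation gives a reaction energy of -0.2 kcal/mol at B3LYP/def2-SVP and of -8.9 kcal/mol at B3LYP-D3(BJ)/def2-SVP; the shift is -8.7 kcal/mol. Within the class, over 586 counted steps, the shift has its median at -10.4 kcal/mol; -12.3 kcal/mol to -8.6 kcal/mol holds eight of ten; among those counted, this step lies inside that span. For a further step in this class, the estimate of the reaction energy at B3LYP-D3(BJ)/def2-SVP is the value at B3LYP/def2-SVP less 10.4 kcal/mol, give or take 1.9 kcal/mol, as far as that span reaches from the median; it is the shift's spread that the margin measures: how near either level comes to the true value is another matter. For this step the rule yields -0.2 kcal/mol less 10.4 kcal/mol, that is -10.6 kcal/mol; the value computed at B3LYP-D3(BJ)/def2-SVP is -8.9 kcal/mol, a gap of 1.7 kcal/mol, inside the margin.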